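Notes to self on a pair of hydrogen shifts along a triene chain. Start with the drawings. The 4-fluorophenyl member is `Fc1ccc([CH2:4]/[CH:8]=[CH:2]\[CH:9]=[CH:10]/[CH:3]=[CH2:1])cc1>>Fc1ccc(/[CH:4]=[CH:8]/[CH:2]=[CH:9]\[CH:10]=[CH:3]/[CH3:1])cc1`. The cyclobutyl member is `C1CC([CH2:4]/[CH:8]=[CH:2]\[CH:9]=[CH:10]/[CH:3]=[CH2:1])C1>>C1CC(/[CH:4]=[CH:8]/[CH:2]=[CH:9]\[CH:10]=[CH:3]/[CH3:1])C1`. In both, C4 is the saturated carbon at one end of the chain, and it carries H4. At the other end sits C1, a methylene end. H4 leaves C4 and lands on C1: the bond H4-C1 forms and the bond H4-C4 breaks. Along the chain, C4-C8, C2-C9 and C10-C3 each rise to a double bond, while C8-C2, C9-C10 and C3-C1 each drop to a single bond. The varied group sits directly on C4, an atom that loses its bond to H4. In the product C4 is an alkene carbon, bonded to that group and double-bonded to C8. Only the group on C4 differs between the two.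

Now the forecaster's line of thought. The forecaster pictured C4 as partway to planar at the transition state with H4 shared between the two ends of a delocalized array. It reasoned that a group able to take up spin and charge by conjugation at C4 would stabilize that array directly. It expected the developing p orbital on C4 to overlap with the 4-fluorophenyl ring. The forecaster thought the cyclobutyl group would offer no extended delocalization and would do little to ease the loss of H4. It reasoned that the conjugation would also lower the product and pull the later part of the shift downhill. The forecaster concluded that the 4-fluorophenyl member would have the lower barrier, and it guessed a definite gap between the two.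

What follows is electronic energy at ωB97M-V/def2-TZVP on geometries from B3LYP-D3(BJ)/def2-SVP in the gas phase wherever nothing else is named, with each barrier counted from the reactant at its lowest located minimum. Concerning the order of the two barriers, the blind forecast that the 4-fluorophenyl member would have the lower barrier holds: the barrier in electronic energy above the reactant at its lowest located minimum at ωB97M-V/def2-TZVP//B3LYP-D3(BJ)/def2-SVP in the gas phase for the cyclobutyl member, 26.9 kcal/mol, is higher than that for the 4-fluorophenyl member, 25.2 kcal/mol. The blind forecast of 3.0 kcal/mol for the gap by which the 4-fluorophenyl member would lie below the other, both barriers taken in electronic energy above the reactant at its lowest located minimum at ωB97M-V/def2-TZVP//B3LYP-D3(BJ)/def2-SVP in the gas phase, came out 1.3 kcal/mol too large, which counts as a hit. Written once more as a plain difference between the pair, the barrier in electronic energy above the reactant at its lowest located minimum at ωB97M-V/def2-TZVP//B3LYP-D3(BJ)/def2-SVP in the gas phase of the 4-fluorophenyl member lies 1.7 kcal/mol below that of the cyclobutyl member.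

Next, the transition states, one bond at a time. The bond orders are of Wiberg's kind, in the IAO basis, at B3LYP-D3(BJ)/def2-SVP. The group stands on C4. The bond to ask about is H4-C4, set beside H4-C1 at the other end of the chain. Look at H4 in transit in the fluorinated member: H4-C4 and H4-C1 are about equally far along at the transition state of the 4-fluorophenyl member. Now the member with the saturated ring: H4-C4 and H4-C1 are about equally far along at the transition state of the cyclobutyl member. As for the place of the saddle point between reactant and product, the transition state is central in both members. Across the measures of bond change, the two members are about the same in the mean share of their change in bond order that the two forming and breaking bonds have made, the share of its change in bond order that H4-C1 has made, the share of its change in bond order that H4-C4 has made and the synchronicity, all at the transition state.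

Then where the step ends. At the product end, the reaction energy in electronic energy between the separate, relaxed molecules of the two sides at ωB97M-V/def2-TZVP//B3LYP-D3(BJ)/def2-SVP in the gas phase for the 4-fluorophenyl member, -4.7 kcal/mol, is lower than that for the cyclobutyl member, -2.7 kcal/mol. One more pair of barriers closes these notes: the barrier in electronic energy above the reactant at its lowest located minimum at B3LYP-D3(BJ)/def2-SVP in the gas phase for the cyclobutyl member, 20.7 kcal/mol, is higher than that for the 4-fluorophenyl member, 18.2 kcal/mol.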